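What the forecaster could see was the pair of drawn structures, the two bonds that change, and the level and medium of the calculation. What it could not see was any computed energy, length or charge. The reaction as drawn is `CC[S-:8].c1ccc([CH2:5][F:6])cc1>>CC[S:8][CH2:5]c1ccccc1.[F-:6]`. An ethyl chain ends in a sulfur atom with a formal negative charge. The other molecule is a phenyl ring that carries a methylene group, and that methylene carbon holds a fluorine. In the products the sulfur is bonded to the methylene carbon and the fluorine has left with the negative charge. S8-C5 forms, and C5-F6 breaks. To fix the names, partner A is `CC[S-:8]`, which bears S8, and partner B is `[F:6][CH2:5]c1ccccc1`, which bears C5 and F6.

The forecaster pictured the sulfur coming in at C5 on the side opposite the fluorine. It reasoned that fluoride should be a reluctant leaving group, because the bond from carbon to fluorine was thought to be strong and the departing ion small and hard, and that this should push the barrier up. Against that, the forecaster argued that a soft and polarizable sulfur anion should be a very good nucleophile for a benzylic carbon. The forecaster thought that the phenyl ring would stabilise the transition state by conjugation with the partial bonds at C5. It reasoned that the polar medium would stabilise the starting complex and that the climb from that complex would therefore be a bit larger than without a medium. The barrier was guessed by weighing the poor leaving group against the good nucleophile and the benzylic position.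

On geometry, the forecaster reasoned that a reluctant leaving group should mean a considerably stretched C5-F6 at the top of the climb. It expected S8-C5 to be fairly advanced there, yet still longer than in the finished thioether. From these two stretches the forecaster concluded that the transition state would be late.

Now to the optimised structures, geometry to begin with. On the overall course, the path runs in one stage. The saddle point is identified by a single imaginary frequency of 446i cm-1. For the bond to fluorine, the starting complex has C5-F6 measuring 1.43 Å at the reactant end of the path. At the top of the climb the calculation finds C5-F6 measuring 1.91 Å at the transition state. The forecast of 1.90 Å for C5-F6 was 0.01 Å too short, which counts as a hit. The bond to sulfur comes next, and the optimised saddle point has S8-C5 measuring 2.63 Å. Concerning this distance, the forecast of 2.30 Å for S8-C5 was 0.33 Å too short. For reference, the finished thioether shows S8-C5 measuring 1.85 Å at the product end of the path.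

How far has each bond come in terms of bonding, as opposed to distance? A word on definitions is needed here: the charges are IAO charges and the bond orders are of Wiberg's kind, in the IAO basis, at B3LYP-D3(BJ)/ma-def2-SVP (with p functions on hydrogen). The saddle point carries a bond order of 0.37 for S8-C5 at the transition state and a bond order of 0.35 for C5-F6. Counted as progress, S8-C5 stands at 38% of its change in bond order, and C5-F6 stands at 57% of its change in bond order. On average the two forming and breaking bonds stand at 47% of their change in bond order. As to where on the path that places the saddle point, the blind forecast that the transition state would be late does not hold: this is a central transition state.

The charges tell where the negative charge sits along the way. Sulfur goes from -0.92 e on S8 at the reactant end of the path to -0.60 e on S8 at the transition state. Fluorine goes from -0.38 e on F6 at the reactant end of the path to -0.71 e on F6 at the transition state. Counted over whole molecules, partner A has given up 0.35 e of charge at the transition state.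

That leaves the energies, and their convention has to be stated: barriers are counted from the complex of the two partners; the geometries were optimised in that medium too; unless something else is named they are given in free energy (low modes after Grimme, 1 atm), in a conductor-like polarizable continuum model of acetonitrile, at ωB97M-V/def2-TZVP//B3LYP-D3(BJ)/ma-def2-SVP (with p functions on hydrogen). The choice of functional matters for the height of the climb: keeping the structures of the saddle point and of the minima on both sides as B3LYP-D3(BJ)/ma-def2-SVP (with p functions on hydrogen) gave them, the barrier in free energy (low modes after Grimme, 1 atm) above the complex of the two partners in a conductor-like polarizable continuum model of acetonitrile is 15.1 kcal/mol at B3LYP-D3(BJ)/ma-def2-SVP (with p functions on hydrogen), 15.4 kcal/mol at B3LYP-D3(BJ)/def2-TZVP, 24.9 kcal/mol at M06-2X/def2-TZVP, 23.4 kcal/mol at ωB97X-D/def2-TZVP and 22.6 kcal/mol at ωB97M-V/def2-TZVP. Across the whole step the computed path has a -11.2 kcal/mol reaction energy in free energy (low modes after Grimme, 1 atm) between the minima at the two ends of the path at ωB97M-V/def2-TZVP//B3LYP-D3(BJ)/ma-def2-SVP (with p functions on hydrogen) in a conductor-like polarizable continuum model of acetonitrile. The climb out of the starting complex comes out as a barrier of 22.6 kcal/mol in free energy (low modes after Grimme, 1 atm) above the complex of the two partners at ωB97M-V/def2-TZVP//B3LYP-D3(BJ)/ma-def2-SVP (with p functions on hydrogen) in a conductor-like polarizable continuum model of acetonitrile. On that height, the blind forecast of 22.0 kcal/mol for the barrier in free energy (low modes after Grimme, 1 atm) above the complex of the two partners at ωB97M-V/def2-TZVP//B3LYP-D3(BJ)/ma-def2-SVP (with p functions on hydrogen) in a conductor-like polarizable continuum model of acetonitrile was 0.6 kcal/mol too low, which counts as a hit.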